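`C1CC1[N+:6](=[CH2:8])[O-:7].CC[C:2]#[CH:1]>>CC[C:2]1=[CH:1][CH2:8][N:6](C2CC2)[O:7]1`

`c1ccc([N+:6](=[CH2:8])[O-:7])cc1.CC[C:2]#[CH:1]>>CC[C:2]1=[CH:1][CH2:8][N:6](c2ccccc2)[O:7]1`

One class holds both reactions shown: taken from left to right as drawn, either one is a 1,3-dipolar cycloaddition of a nitrone to an alkyne.

Both reactions have the same alkyne on the left-hand side: a terminal alkyne with its hydrogen on C1 and an ethyl group on C2. Both also have a nitrone there, in which N6 carries O7 and the methylene end C8. In the cyclopropyl member, that nitrone has a cyclopropyl group on N6; in the phenyl member, it has a phenyl group on N6. This group is the one change between the two reactions. Each right-hand side is a single molecule built around a five-membered ring of O7, N6, C8, C1 and C2. This ring holds two bonds that the left-hand side lacks: C8-C1 and O7-C2 are new. C8-N6 drops to a single bond, and C1-C2 goes from a triple to a double bond. The plus charge on N6 and the minus charge on O7 are gone on the right-hand side. On both sides of each reaction, the changed group sits directly on N6, an atom whose bonds change, and the group's attachment is next to C8 and O7.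

Only the kind of energy changes; level and medium stay B3LYP-D3(BJ)/def2-SVP and the gas phase; the structures of reactants and products were optimised once, at B3LYP-D3(BJ)/def2-SVP, and their harmonic frequencies come from that level too; a difference of 1.0 kcal/mol or less is too close to call; above that, the lower reaction energy is the more negative or less positive one; a reaction energy is, for both members, the difference between the separate, relaxed molecules of the two sides, left-hand side subtracted from right-hand side; in the free energies the temperature is 298.15 K and each molecule is an ideal gas at 1 atm; where two molecules become one, the free motion of two is traded for vibration in one, and the entropy so lost puts the reaction energy in free energy above the electronic one.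

Taken in electronic energy, the reaction energy is -51.3 kcal/mol in the cyclopropyl member's case and -56.2 kcal/mol in the phenyl member's; the phenyl member's reaction energy is the lower of the two, by 4.9 kcal/mol.

The reaction energies in free energy are -34.7 kcal/mol (the cyclopropyl member) and -39.6 kcal/mol (the phenyl member); the difference comes to 4.9 kcal/mol, and the lower value belongs to the phenyl member.

Subtracting the cyclopropyl member's reaction energy from the phenyl member's gives the energy of a formal exchange: the phenyl member's reaction forwards, the cyclopropyl member's backwards.

The shifts from electronic energy to free energy are +16.6 kcal/mol (the cyclopropyl member) and +16.6 kcal/mol (the phenyl member); the difference is -4.9 kcal/mol both times: unchanged to the tenth.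

For 480 counted pairs from 459 reactions of the class, a reaction energy shifts by 16.8 kcal/mol in the median, a difference by 0.5 kcal/mol (sizes only); eight in ten differences change by 1.1 kcal/mol at most; a lower member is named in electronic energy in 313 pairs; in free energy that member stays lower in 283, gives way in none, and the call is too close in 30; this pair was itself counted for the class.

Looking ahead to the next pair of this class, take the difference as it stands in electronic energy and use that value in free energy: eight pairs out of ten stay within 1.1 kcal/mol; of the 313 ranked pairs the ranking survives in 283; single reaction energies are shifted at least twice as much, 16.8 kcal/mol against 0.5 kcal/mol in the median; what is measured is the change of the kind of energy, not the error of the harmonic treatment.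

The rule holds exactly here: the difference is the same to the tenth at both settings; the phenyl member stays the lower member, in electronic energy and in free energy.

How often such an estimate holds was counted on some computed cases of the class; for further cases it may hold less often.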